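Look at the drawing with me: `C1CC1[N+:3](=[CH2:9])[O-:4].N#C[C:7](C#N)=[CH2:6]>>N#C[C:7]1(C#N)[O:4][N:3](C2CC2)[CH2:9][CH2:6]1`. Which groups sit at the reacting atoms? N3 carries a cyclopropyl ring and O4, C7 carries two cyano groups, and C9 and C6 are each a methylene end. As drawn, from left to right, this step is a 1,3-dipolar cycloaddition of a nitrone to an alkene.

What do you have on the left? One molecule is the nitrone, with C9 joined by a double bond to N3, a formal positive charge on N3 and a formal negative charge on O4. The other is an alkene whose C6 is joined by a double bond to C7. What do you have on the right? A single neutral molecule with a ring of five atoms: O4, N3, C9, C6 and C7. Which bonds are new? C9-C6 forms between the two methylene ends, and O4-C7 forms between the oxygen and the carbon with the cyano groups. Which bonds are gone? You find no pair of atoms parted: C9-N3 drops to a single bond and C6-C7 drops to a single bond. What do you see at C7 on the right? Its four neighbours are O4, C6 and the carbons of the two cyano groups.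

A reaction energy is the difference between the separate, relaxed molecules of the two sides; one set of geometries, optimised at B3LYP-D3(BJ)/def2-SVP, serves both levels; the comparison is of electronic energies in the gas phase. This step's reaction energy is -17.5 kcal/mol at B3LYP/def2-SVP and -24.1 kcal/mol at B3LYP-D3(BJ)/def2-SVP; the shift is -6.6 kcal/mol. In this class, with 482 steps counted, the same change of level shifts the reaction energy by -7.4 kcal/mol in the median, by -9.0 kcal/mol to -6.1 kcal/mol in eight of ten; among those counted, this step lies inside that span. With a further step of this class in hand, the reaction energy at B3LYP-D3(BJ)/def2-SVP is estimated as the one at B3LYP/def2-SVP less 7.4 kcal/mol, usually to within 1.6 kcal/mol, that span's farthest reach from its median; it is the shift's spread that the margin measures: how near either level comes to the true value is another matter. Worked on this step, -17.5 kcal/mol less 7.4 kcal/mol makes -24.9 kcal/mol, where B3LYP-D3(BJ)/def2-SVP gives -24.1 kcal/mol; 0.8 kcal/mol apart, inside the margin.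

How often such an estimate holds was counted on some computed cases of the class; for further cases it may hold less often.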